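Step for today: `COC(OC)[C:5]1=[CH:8][CH2:9][S:6](=O)(=O)[CH2:7][CH:4]=[CH:3]1>>COC(OC)/[C:5]([CH:8]=[CH2:9])=[CH:3]/[CH:4]=[CH2:7].O=[S:6]=O`.

On seeing these structures the forecaster thought that both carbon-sulfur bonds should go in a single event. It reasoned that sulfur dioxide would leave while the two ring double bonds would pass their electrons along the chain.

The step drawn here, read from left to right, is a cheletropic loss of sulfur dioxide from a 2,7-dihydrothiepine 1,1-dioxide to a hexa-1,3,5-triene whose middle double bond is cis along the chain.

Reading the drawing for myself: the ring has seven atoms, S6, C9, C8, C5, C3, C4 and C7. S6 carries two oxygens and sits between the two methylene carbons C9 and C7. C5 bears the dimethoxymethyl group. C5 is double-bonded to C8, and C3 is double-bonded to C4. C9-S6 and C7-S6 break. C8-C5 and C3-C4 drop to single bonds, and C9-C8, C5-C3 and C4-C7 rise to double bonds. The product side is an open chain of six carbons, C9, C8, C5, C3, C4 and C7, with the dimethoxymethyl group still on C5, plus free sulfur dioxide.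

Back to the forecast, bond lengths to begin with. The forecaster judged that the dimethoxymethyl group should perturb the timing only slightly. It reasoned that allylic character developing at C9 should be slightly better stabilized, with C9 attached to C8 and C8 doubly bound to the substituted C5. It expected C9-S6 to be somewhat more stretched than C7-S6 at the transition state. The forecaster assumed a typical stretch for carbon-sulfur bonds in a transition state of this kind, and it guessed a length for each bond on that footing.

Next, the look of the transition state. The forecaster pictured both bonds as partly broken and the carbon chain as only partly reorganised. In the forecaster's view that should make the transition state central.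

Then the height of the barrier. The forecaster reasoned that the step should be thermally allowed. It thought that a very stable small molecule leaving should pull the barrier down. It also argued that the longer chain should let the triene take up its geometry with less distortion than a five-membered analogue would need. The forecaster concluded that the barrier should come out below that of the analogue, and it committed to one figure.

Now the calculation, starting from the geometry of the ring. The optimised reactant has C9-S6 measuring 1.84 Å at the reactant end of the path, next to C7-S6 measuring 1.85 Å.

At the saddle point the calculation has C9-S6 measuring 2.48 Å at the transition state. The forecast of 2.36 Å for C9-S6 is 0.12 Å shorter than the calculated value and counts as a hit.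

The other carbon-sulfur bond comes out with C7-S6 measuring 2.27 Å. On this one, the forecast of 2.28 Å for C7-S6 is 0.01 Å longer than the calculated value and counts as a hit.

To say how far the bonds have come, I need the conventions: charges are IAO charges and bond orders are Wiberg bond orders in the IAO basis, at B3LYP-D3(BJ)/def2-SVP.

The two breaking bonds stand at a bond order of 0.21 for C9-S6 at the transition state and a bond order of 0.32 for C7-S6. Along the carbon chain the same structure shows a bond order of 1.57 for C9-C8, a bond order of 1.48 for C5-C3 and a bond order of 1.46 for C4-C7. The two bonds drawn double in the ring show a bond order of 1.29 for C8-C5 and a bond order of 1.35 for C3-C4.

Charges next, each atom beside itself. The sulfur atom carries a charge of 1.90 e on S6 at the reactant end of the path, against a charge of 1.48 e on S6 at the transition state. For C9 the pair is a charge of -0.44 e on C9 at the reactant end of the path and a charge of -0.30 e on C9 at the transition state. For C7 it is a charge of -0.44 e on C7 at the reactant end of the path and a charge of -0.34 e on C7 at the transition state.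

Along the path the bonds change in one stage. C9-S6 has made 71% of its change in bond order at the transition state, and C7-S6 has made 59% of its change in bond order. The two breaking bonds have made 65% of their change in bond order on average.

Where on the path does the saddle point sit? The blind forecast that the transition state would be central does not hold: the transition state is late.

That leaves the energies. Barriers are counted from the reactant at its lowest located minimum; unless something else is named they are given in electronic energy, in the gas phase, at ωB97M-V/def2-TZVP//B3LYP-D3(BJ)/def2-SVP.

The step as a whole carries a reaction energy in electronic energy between the separate, relaxed molecules of the two sides at ωB97M-V/def2-TZVP//B3LYP-D3(BJ)/def2-SVP in the gas phase that comes to 22.0 kcal/mol.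

Getting over the saddle point takes a barrier in electronic energy above the reactant at its lowest located minimum at ωB97M-V/def2-TZVP//B3LYP-D3(BJ)/def2-SVP in the gas phase that comes to 37.1 kcal/mol.

The blind forecast of 27.0 kcal/mol for the barrier in electronic energy above the reactant at its lowest located minimum at ωB97M-V/def2-TZVP//B3LYP-D3(BJ)/def2-SVP in the gas phase lies 10.1 kcal/mol under the calculated value.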